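`COc1ccc([C:10](=[O:6])[CH:8]=[C:7]=[O:9])cc1.C[CH:5]=[O:1]>>COc1ccc([C:10]2=[CH:8][C:7](=[O:9])[O:1][C@H:5](C)[O:6]2)cc1`

`c1ccc(O[C:10]([CH:8]=[C:7]=[O:9])=[O:6])cc1.C[CH:5]=[O:1]>>C[C@@H:5]1[O:6][C:10](Oc2ccccc2)=[CH:8][C:7](=[O:9])[O:1]1`

The pair shown is made of two reactions of a single class: from left to right as drawn, a [4+2] cycloaddition of an alpha-oxoketene with a carbonyl compound to a 1,3-dioxin-4-one each time.

Both reactions have the same second partner, acetaldehyde, in which C5 carries a methyl group and a double bond to O1. The other partner has the same chain of atoms in both reactions: O6 is double-bonded to C10, C10 is joined to C8, C8 is double-bonded to C7, and C7 is double-bonded to O9. The left-hand side of the 4-methoxyphenyl member and of the phenoxy member holds these two separate molecules. The right-hand side of each holds one molecule with a six-membered ring. The ring runs from C10 through C8, C7, O1, C5 and O6 back to C10. In both reactions, O6-C5 forms and C7-O1 forms. O6-C10 drops to a single bond, C8-C7 drops to a single bond, and C5-O1 drops to a single bond, while C10-C8 rises to a double bond. No pair of atoms bonded on the left-hand side comes apart. The one changed group is the substituent on C10. In the 4-methoxyphenyl member, a carbon of the benzene ring is bonded directly to C10, and the methoxy group stands para to that bond. In the phenoxy member, an oxygen atom links C10 to the phenyl ring. On both sides, the group sits on C10, an atom whose bonds change: on the left-hand side C10 is double-bonded to O6, and on the right-hand side it is double-bonded to C8.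

Which member has the lower, that is the more negative, reaction energy is said only for differences above 1.0 kcal/mol; the structures of reactants and products were optimised once, at B3LYP-D3(BJ)/def2-SVP, and both levels use them; what is compared throughout is the electronic reaction energy in the gas phase; one definition serves both members: right-hand side less left-hand side, taken between the separate, relaxed molecules of the two sides.

The 4-methoxyphenyl member has a reaction energy of -29.6 kcal/mol at B3LYP/def2-SVP, the phenoxy member one of -17.1 kcal/mol; the difference comes to 12.5 kcal/mol, and the lower value belongs to the 4-methoxyphenyl member.

For the reaction energy at B3LYP-D3(BJ)/def2-SVP the calculation returns -34.5 kcal/mol for the 4-methoxyphenyl member and -22.0 kcal/mol for the phenoxy member; the difference comes to 12.5 kcal/mol, and the lower value belongs to the 4-methoxyphenyl member.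

The difference, the phenoxy member's reaction energy less the 4-methoxyphenyl member's, is what a formal exchange would cost or give: the phenoxy member's reaction forwards together with the 4-methoxyphenyl member's backwards.

The shifts from B3LYP/def2-SVP to B3LYP-D3(BJ)/def2-SVP are -4.9 kcal/mol (the 4-methoxyphenyl member) and -4.9 kcal/mol (the phenoxy member): the difference stays at +12.5 kcal/mol, the same to the tenth.

The count for this class covers 824 pairs built from 468 reactions: the median shift of a reaction energy is 5.6 kcal/mol in size, the median change of a difference 0.5 kcal/mol; eight in ten differences change by 1.1 kcal/mol or less; a lower member is named at B3LYP/def2-SVP in 568 pairs; at B3LYP-D3(BJ)/def2-SVP that member stays lower in 499, gives way in 1, and the call is too close in 68; that count includes this pair.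

In the case of one more pair from this class, no correction is applied: the difference at B3LYP/def2-SVP is taken over at B3LYP-D3(BJ)/def2-SVP, and eight times out of ten that misses by 1.1 kcal/mol or less; of the 568 ranked pairs the ranking survives in 499; for a single reaction energy the median shift is 5.6 kcal/mol, two times the difference's 0.5 kcal/mol or more; agreement between the two settings is counted; the accuracy of either level is a separate matter.

The rule holds exactly here: the difference is the same to the tenth at both settings; the 4-methoxyphenyl member stays the lower member, at B3LYP/def2-SVP and at B3LYP-D3(BJ)/def2-SVP.

How often such an estimate holds was counted on some computed cases of the class; for further cases it may hold less often.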